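In `C1COC([C:6]#[N+:4][S-:2])O1.Fc1cccc([CH:7]=[O:8])c1>>Fc1cccc([C@H:7]2[C:6](C3OCCO3)=[N:4][S:2][O:8]2)c1`, C6 carries the acetal carbon of a dioxolane ring, the carbon that stands between the two ring oxygens and holds one hydrogen, and C7 carries one hydrogen and a benzene ring with fluorine in the meta position. The step drawn here, read from left to right, is a 1,3-dipolar cycloaddition of a nitrile sulfide to a carbonyl group. This way round is one of two ways in which these two partners could add; calculation alone does not settle which way such partners take in an experiment.

The nitrile sulfide is a chain of three atoms, C6, N4 and S2. C6-N4 is drawn as a triple bond, N4 bears a formal positive charge and S2 bears a formal negative charge. In the aldehyde, C7 and O8 make up the carbonyl group. Two bonds form: C6-C7 joins the carbon end of the chain to the carbonyl carbon, and S2-O8 joins the sulfur end of the chain to the carbonyl oxygen. C7-O8 drops to a single bond. C6-N4 is drawn as a double bond in the product, and the formal charges on N4 and S2 are gone. The product is a five-membered ring of one oxygen, one sulfur, one nitrogen and two carbons. C7 now bears four different groups, namely hydrogen, the fluorinated benzene ring, O8 and C6, and the product is drawn with one definite configuration at that carbon. S2 holds two bonds in the product, one to N4 and one to O8.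

A barrier is counted from the separated molecules; every structure stays as optimised in the gas phase; a solvent model changes the energy alone; all barriers rest on electronic energies from B3LYP-D3(BJ)/def2-SVP. This step's barrier is 11.3 kcal/mol in the gas phase and 12.7 kcal/mol in a conductor-like polarizable continuum model of toluene: the change of medium shifts the barrier by +1.4 kcal/mol. In the class as counted, 52 steps, eight of ten shifts lie from +1.2 kcal/mol to +2.7 kcal/mol, around a median of +1.9 kcal/mol; this step, itself not counted, lies within that span; most steps that come with a remark of their own, like the one given above, were kept out of such counts. When a further step of the class is taken up, add 1.9 kcal/mol to the value in the gas phase, and the result estimates that step's barrier in the conductor-like model of toluene, in most cases within 0.8 kcal/mol (so far does the span reach from its median); the margin tells how well the one medium's barrier can stand in for the other's, nothing on the continuum model's accuracy. Worked through for this step, 11.3 kcal/mol plus 1.9 kcal/mol equals 13.2 kcal/mol, while the conductor-like model of toluene gives 12.7 kcal/mol, a distance of 0.5 kcal/mol, inside the margin; had nothing been added, 1.4 kcal/mol would lie between the two.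

How often such an estimate holds was counted on some computed cases of the class; for further cases it may hold less often.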